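Student: Which bonds change in this step, and what does it tell me about a further step of the same class?

Tutor: Look at what sits on the reacting atoms in the drawing: `FC(F)(F)C(F)(F)[C:9](CCC/[CH:7]=[CH:6]/[CH:1]=[CH2:4])=[CH2:5]>>FC(F)(F)C(F)(F)[C@@:9]12CCC[C@@H:7]1[CH:6]=[CH:1][CH2:4][CH2:5]2`. As drawn, from left to right, this step is an intramolecular Diels-Alder reaction.

The left side is one open-chain molecule. C9 bears a pentafluoroethyl group and a chain of three methylene groups, and it is doubly bonded to C5, a methylene end. That chain runs to C7, which carries one hydrogen and is doubly bonded to C6. C6 and C1 each carry one hydrogen, and C1 is doubly bonded to C4, the second methylene end. The double bond between C6 and C7 is drawn trans, with the chain on C7 and C1 on opposite sides.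

The right side is one molecule with two rings. Two bonds form: C4-C5 joins the two methylene ends, and C7-C9 joins the carbon bearing the pentafluoroethyl group to the far end of the chain. The drawing shows no pair of atoms parting; what goes are three double bonds. C4-C1 drops to a single bond, C6-C7 drops to a single bond, and C5-C9 drops to a single bond, while C1-C6 rises to a double bond. A six-membered ring runs through C9, C7, C6, C1, C4 and C5. A five-membered ring holds C7, C9 and the three methylene groups of the chain, and the two rings share C7-C9. In the product, C9 is bonded to four carbons, and C7 to three carbons and one hydrogen.

One set of geometries, optimised at B3LYP-D3(BJ)/def2-SVP, serves both levels; a reaction energy is the difference between the reactant and the product, each at its lowest located minimum; electronic energies in the gas phase are used throughout. From B3LYP/def2-SVP to B3LYP-D3(BJ)/def2-SVP this step's reaction energy goes from -30.1 kcal/mol to -35.0 kcal/mol; that is a shift of -4.9 kcal/mol. For this class (360 counted steps), the median shift is -5.7 kcal/mol and eight of ten fall between -7.7 kcal/mol and -2.5 kcal/mol; among those counted, this step lies inside that span. As to a further step of the class, the class's rule gives its reaction energy at B3LYP-D3(BJ)/def2-SVP as the one at B3LYP/def2-SVP less 5.7 kcal/mol; the margin is 3.2 kcal/mol (how far the span above reaches from its median); the margin is on the shift between the two levels alone, not on how accurate either level is. Applied to this step, the rule turns -30.1 kcal/mol into -35.8 kcal/mol (less 5.7 kcal/mol); at B3LYP-D3(BJ)/def2-SVP the calculation gives -35.0 kcal/mol; 0.8 kcal/mol apart, inside the margin.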